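The bonds to be made and unmade can be read by atom label from the step as drawn: `[cH:10]1[cH:3][n:8][n:5][cH:7][n:1]1.COB(OC)/[CH:11]=[CH:2]/C>>COB(OC)[C@@H:11]1[C@H:7]2[N:5]=[N:8][C@H:3]([CH:10]=[N:1]2)[C@H:2]1C`. The step drawn here, read from left to right, is a Diels-Alder reaction of an azine with an alkene or allene. C3-C2 and C7-C11 are the new bonds on the product side, each joining a ring carbon of the azine to a carbon of the alkene. The azine, `[cH:10]1[cH:3][n:8][n:5][cH:7][n:1]1`, is a six-membered ring of three carbons and three nitrogens, with C3 and C7 opposite each other in the ring. Each of C3 and C7 carries one hydrogen. The alkene, `C/[CH:2]=[CH:11]/B(OC)OC`, has its double bond between C2 and C11, and its two substituents are trans as drawn. C11 carries a boron atom with two methoxy groups, and C2 carries a methyl group. The methyl-bearing carbon C2 ends up on C3, and the boron-bearing carbon C11 on C7. C2-C11 drops to a single bond. In the azine ring, C3-N8, N5-C7, C10-C3 and C7-N1 each drop to a single bond, while N8-N5 and C10-N1 each rise to a double bond. The product, `COB(OC)[C@@H:11]1[C@@H:7]2[N:1]=[CH:10][C@@H:3]([N:8]=[N:5]2)[C@H:2]1C`, is a single bicyclic molecule with C3 and C7 as bridgeheads, linked by three two-atom bridges: N8-N5, C10-N1 and C2-C11. C2, C3, C7 and C11 are each drawn with a defined configuration in the product. Both reaction energies are differences between the separate, relaxed molecules of the two sides, product side less reactant side; a single level serves throughout, B3LYP-D3(BJ)/def2-SVP in the gas phase, for geometries and harmonic frequencies too; throughout this class two molecules become one. The electronic reaction energy of this step, -13.4 kcal/mol, becomes -9.2 kcal/mol with zero-point energy: the correction amounts to +4.2 kcal/mol. Zero-point energy is what vibrations hold even at absolute zero; where two molecules join, part of their translation and rotation turns into new vibrations, which add to the product side's zero-point energy. For the 22,029 computed steps of whatever class in which two molecules become one, the largest with 28 non-hydrogen atoms, the correction has a median of +4.5 kcal/mol, and four in five lie between +3.4 kcal/mol and +5.6 kcal/mol; where no class is known, add 4.5 kcal/mol to the electronic reaction energy and keep a margin of 1.1 kcal/mol. That margin comes from the classes counted, most of them cycloadditions, and holds less often outside them. In this class by itself 586 steps are counted: a median correction of +4.1 kcal/mol, with four in five from +3.6 kcal/mol to +4.6 kcal/mol; this step's own correction lies inside that range. On a further step of the class the estimate of the reaction energy with zero-point energy is its electronic reaction energy plus 4.1 kcal/mol, give or take 0.5 kcal/mol (how far that range reaches from its median); the two margins come from how far the corrections scatter; the error of the level itself is in neither. Here the rule by the count of molecules yields -8.9 kcal/mol and the calculation -9.2 kcal/mol: a gap of 0.3 kcal/mol, inside that rule's margin of 1.1 kcal/mol. The class's rule on this step: -13.4 kcal/mol plus 4.1 kcal/mol gives -9.3 kcal/mol, 0.1 kcal/mol from the computed -9.2 kcal/mol, inside the class's margin of 0.5 kcal/mol; here the class's rule comes nearer.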